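The 4-bromophenyl member: `[CH:1]#[N+:4][NH-:8].Brc1ccc([C:5]#[CH:7])cc1>>Brc1ccc(-[c:5]2[cH:1][n:4][nH:8][cH:7]2)cc1`. The oxazol-2-yl member: `[CH:1]#[N+:4][NH-:8].c1coc([C:5]#[CH:7])n1>>c1coc(-[c:5]2[cH:1][n:4][nH:8][cH:7]2)n1`.

The two reactions shown share their class: either one, taken from left to right as drawn, is a 1,3-dipolar cycloaddition of a nitrile imine to an alkyne.

Both reactions have the same nitrile imine on the left-hand side: C1 carries a hydrogen and is triply bonded to N4, which bears a formal positive charge, and N4 is singly bonded to N8, which carries a hydrogen and a formal negative charge. Its partner on that side is in each case a terminal alkyne, with a hydrogen on C7 and the group on C5. The right-hand side is in each case one molecule with a five-membered ring, running C5, C1, N4, N8, C7 and back to C5. Two bonds form, C1-C5 and N8-C7. The triple bonds between C1 and N4 and between C5 and C7 are gone, each atom pair being joined by a ring bond on the right-hand side, and the formal charges on N4 and N8 are gone too. The one group changed from member to member sits on C5 on both sides, directly on an atom whose bonds change: on an alkyne carbon on the left, on the ring carbon between C1 and C7 on the right. In the 4-bromophenyl member it is a benzene ring with bromine opposite the point of attachment; in the oxazol-2-yl member it is an oxazole ring attached through its carbon between oxygen and nitrogen.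

Right-hand side less left-hand side, taken between the separate, relaxed molecules of the two sides: that is either member's reaction energy; neither the kind of energy nor the level changes: each number is an electronic reaction energy at B3LYP-D3(BJ)/def2-SVP; in the solvent model no structure is relaxed again: reactants and products stand as optimised in the gas phase; which member has the lower, that is the more negative, reaction energy is said only for differences above 1.0 kcal/mol. The 4-bromophenyl member has a reaction energy of -109.3 kcal/mol in the gas phase, the oxazol-2-yl member one of -115.3 kcal/mol: the oxazol-2-yl member is lower in reaction energy by 6.0 kcal/mol. Taken in a conductor-like polarizable continuum model of acetonitrile, the reaction energy is -109.1 kcal/mol in the 4-bromophenyl member's case and -114.0 kcal/mol in the oxazol-2-yl member's: the oxazol-2-yl member is lower in reaction energy by 4.9 kcal/mol. The difference, the oxazol-2-yl member's reaction energy less the 4-bromophenyl member's, is itself a reaction energy: that of a formal exchange, the oxazol-2-yl member's reaction run forwards and the 4-bromophenyl member's run backwards. Putting the conductor-like model of acetonitrile in place of the gas phase shifts the 4-bromophenyl member's reaction energy by +0.2 kcal/mol and the oxazol-2-yl member's by +1.3 kcal/mol; that takes the difference from -6.0 kcal/mol to -4.9 kcal/mol: a change of 1.1 kcal/mol. From 199 reactions of this class 190 pairs were formed and counted: a pair's difference changes by a median of 0.6 kcal/mol, against 1.4 kcal/mol for a reaction energy alone, both as sizes; in eight pairs out of ten the change is 1.3 kcal/mol or less; of 136 pairs with a lower member in the gas phase, that member is still the lower in the conductor-like model of acetonitrile in 119, the other one in none, and the call is too close in 17; this pair was itself counted for the class. In the case of one more pair from this class, the difference in the gas phase is kept as the estimate in the conductor-like model of acetonitrile, with 1.3 kcal/mol either way covering eight cases out of ten; the lower member stays the lower in 119 of 136 pairs that can be ranked; single reaction energies are shifted at least twice as much, 1.4 kcal/mol against 0.6 kcal/mol in the median; the 1.3 kcal/mol reflects how the differences scatter, not how accurate the continuum model is. For this pair the rule is off by 1.1 kcal/mol, a miss within the 1.3 kcal/mol that covers eight pairs in ten; the ranking is the same both times: the oxazol-2-yl member lies lower in the gas phase and in the conductor-like model of acetonitrile.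

How often such an estimate holds was counted on some computed cases of the class; for further cases it may hold less often.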